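The starting molecule is `CC(C)N(C)C(=O)O`, with labels `C[N:4]([C:3](=O)[OH:2])[CH:7](C)C`. The nitrogen N4 carries three carbon groups: a methyl group, the carboxyl carbon C3, and the secondary carbon C7, which itself bears two methyl groups and one hydrogen. C3 carries a doubly bonded oxygen and the hydroxyl oxygen O2. The hydroxyl hydrogen sits on O2 in the reactant and still sits on O2 in the product alcohol.

Which bonds must change? The products are `C[CH:7](C)[OH:2]` and `C[N:4]=[C:3]=O`. C7-O2 forms. C7-N4 breaks, and C3-O2 breaks. N4-C3 rises to a double bond. The atoms N4, C3, O2 and C7 make up a ring of four atoms at the transition state.

What would one expect from these structures alone? The forecaster reasoned that a transfer through four centres is poorly set up in its orbitals, so that the barrier should be very high. The forecaster argued that C7 could carry positive charge thanks to its two methyl groups. It reasoned that the fragment left over could spread negative charge across N4, C3 and the carbonyl oxygen. The forecaster pictured C7-N4 stretching first, and it expected O2 to bond to C7 only afterwards. The forecaster thought that breaking would be done before making starts, so the path should run in two stages through one transition state. It reasoned that the heavy atoms would have to rearrange a good way before the new bond counts, so the transition state was expected in the central region.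

Before the path is followed, two conventions are needed. For the energies, barriers are counted from the minimum at the reactant end of the path; unless something else is named they are given in electronic energy, in the gas phase, at B3LYP-D3(BJ)/def2-SVP. For the bonds, bond orders are Wiberg bond orders in the IAO basis and charges are IAO charges.

Where do the four ring atoms stand at the start of the stretch? The distances to look at are those from C7 to its old partner and to its new one. 1% into the stretch of the path in which the bonds change, the electronic energy at B3LYP-D3(BJ)/def2-SVP in the gas phase stands at 26.8 kcal/mol above the minimum at the reactant end of the path; C7-O2 is 2.48 Å long (bond order 0.02), C7-N4 is 1.73 Å long (0.85), C3-O2 is 1.37 Å long (1.00).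

What is the molecule like at the other end? The same three bonds are the ones to look at again, now with the alcohol and the isocyanate taking shape. 99% into that stretch the energy stands at 44.6 kcal/mol; C7-O2 is 1.44 Å long (bond order 0.93), C7-N4 is 2.80 Å long (0.00), C3-O2 is 2.08 Å long (0.15).

In what sequence do the bonds at C7 change between these two points? The blind forecast that C7-N4 would change before C7-O2 along the path holds: along the path C7-N4 changes before C7-O2.

Does the path divide into separate parts? On the shape of the path, the forecast that the path would run in two stages does not hold: along the path the bonds change in one stage.

Where does the transition state lie? The transition state lies at 48% of the stretch of the path in which the bonds change. As to its position, the blind forecast that the transition state would be central holds: judged by how far the bond changes have come, the transition state is central.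

How high is the top of the path? The calculation finds a barrier of 87.7 kcal/mol in electronic energy above the minimum at the reactant end of the path at B3LYP-D3(BJ)/def2-SVP in the gas phase. An energy on the same geometry with the second method yields a barrier of 89.3 kcal/mol in electronic energy above the minimum at the reactant end of the path at ωB97M-V/def2-TZVP//B3LYP-D3(BJ)/def2-SVP in the gas phase. Regarding the height, the blind forecast of 60.0 kcal/mol for the barrier in electronic energy above the minimum at the reactant end of the path at B3LYP-D3(BJ)/def2-SVP in the gas phase lies 27.7 kcal/mol under the calculated value.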